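Look at what is drawn on the board, reactants on the left and products on the right: `CC(C)(C)c1ccc(S(=O)(=O)N[C@H]2CC[C@@H](CC[OH:7])CC2)cc1.CN(C)c1cc[n+:3]([C:4](C)=O)cc1.CC(C)C(=O)[O-:9]>>CC(C)(C)c1ccc(S(=O)(=O)N[C@H]2CC[C@@H](CC[O:7][C:4](C)=O)CC2)cc1.CC(C)C(=O)[OH:9].CN(C)c1cc[n:3]cc1`. The drawing shows an acyl transfer from an acyl pyridinium ion to an alcohol, with a carboxylate taking the proton.

What can you read off the drawing? The substrate has a six-membered carbon ring with a two-carbon arm on it. The arm ends in O7, which bears H7. In the acetyl dimethylaminopyridinium, the acetyl carbon C4 is bonded to the ring nitrogen N3, which carries the positive charge. The isobutyrate carries its negative charge on O9. Which bonds must change? O7-C4 and H7-O9 form; C4-N3 and O7-H7 break. In the products, O7 bears the acetyl group, O9 bears the former H7 and N3 is neutral.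

The forecaster was given the drawings, the bonds that change, the method and the questions, and no number. How high a barrier would you guess from that? The forecaster pictured the reactants as a tight ion pair in the gas phase. It reasoned that the barrier would have to pay for partly giving up that contact. The forecaster thought the carboxylate would have to reorganise to reach H7 as O7 came near C4. Against that, the forecaster argued that the acetyl carbon should be very electrophilic and the pyridine should be a reasonable leaving group. The forecaster inferred a value for the barrier from these opposing costs and gains.

What about H7? The forecaster reasoned that an alcohol on its own would be much less acidic than a carboxylic acid in the gas phase. It reasoned that O7 would become an acidic oxonium-like centre once bonded to the cationic acyl carbon. The forecaster expected the proton to be roughly shared. The forecaster judged that the carboxylate would be a strong base in the gas phase, and it expected H7 to lie closer to O9 than to O7.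

Now to the numbers. Both energies and geometries were obtained with OrbMol v2, a neural network potential. The potential approximates ωB97M-V with def2-TZVPD. A small network trained on similar steps at the potential's target DFT level corrected each electronic energy. The measure is gas-phase electronic energy, from the reactant-side minimum; in that minimum the molecules form a single complex.

How high does the barrier lie? The computation shows a 10.8 kcal/mol barrier. The blind guess of 11.0 kcal/mol for the barrier lies 0.2 kcal/mol over the calculated value. For the step as a whole, you have a reaction energy of -12.8 kcal/mol, between the path's two minima, with the products together as one complex. Just one starting conformer and arrangement of the partners was followed.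

Take C4 next. You see C4-N3 at 1.47 Å at the path's start and C4-N3 at 1.55 Å at the saddle point. The bond to the alcohol oxygen shows O7-C4 at 1.36 Å at the path's product end and O7-C4 at 1.88 Å at the saddle. Wiberg bond orders were computed with GFN2-xTB. Around C4 you find C4-N3 with a bond order of 0.80 at the saddle point and O7-C4 with a bond order of 0.37. Around H7 you find O7-H7 with a bond order of 0.51 and H7-O9 with a bond order of 0.32.

And the lengths on the proton? On the alcohol side, the optimised structures have O7-H7 of length 0.99 Å at the start of the path and O7-H7 at 1.13 Å at the transition state. The forecast of 1.26 Å for O7-H7 is 0.13 Å longer than the calculated value. On the carboxylate side you have H7-O9 measuring 0.98 Å in the path's last minimum and H7-O9 at 1.31 Å at the saddle point. The forecast of 1.16 Å for H7-O9 is 0.15 Å shorter than the calculated value. The electronic energies include no zero-point energy, and a hydrogen moves in this step. The path ends with the pyridine off the carbon, and a shallow adduct in between cannot be ruled out at the reference level.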